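What happens to the cycloaddition of this ketene with a terminal alkyne when the group at the end of the alkyne's side chain is exchanged?

Begin with the bonds, as drawn in `O=[C:8]=[C:3](Cl)Cl.FC(F)(F)C[C:7]#[CH:4]>>O=[C:8]1[C:3](Cl)(Cl)[CH:4]=[C:7]1CC(F)(F)F`: C3-C4 forms and C8-C7 forms. C3-C8 drops to a single bond, and the triple bond C7-C4 ends up as a double bond. The product, `O=C1C(CC(F)(F)F)=CC1(Cl)Cl`, holds a four-membered ring.

Now the change itself. The ketene `O=C=C(Cl)Cl` is the same in both reactions. The alkyne is `[CH:4]#[C:7]CC(F)(F)F` in the trifluoromethyl member and `[CH:4]#[C:7]CCOC(C)=O` in the acetoxymethyl member. In both, a methylene carbon sits on C7 and the varied group hangs on that methylene, with one carbon between it and C7. The varied group stands on no atom that gains a bond.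

Three questions are open. How high is the barrier in each member? What has happened to each forming bond at the transition state? Where does each reaction end?

Take the energies now: unless something else is named, an energy here is an electronic energy at ωB97M-V/def2-TZVP on geometries from B3LYP-D3(BJ)/def2-SVP in the gas phase and a barrier is counted from the separated molecules. In the calculation, from the acetoxymethyl member to the trifluoromethyl member the barrier in electronic energy above the separated molecules at ωB97M-V/def2-TZVP//B3LYP-D3(BJ)/def2-SVP in the gas phase goes up by 3.8 kcal/mol, from 16.7 kcal/mol to 20.5 kcal/mol.

Next, the transition states. Bond orders are Wiberg bond orders in the IAO basis, at B3LYP-D3(BJ)/def2-SVP. The varied group stands on the side of C7. The next bond to ask about is C8-C7. How long is it in each optimised structure? C8-C7 at the transition state of the trifluoromethyl member, 1.76 Å, is longer than that bond at the transition state of the acetoxymethyl member, 1.72 Å. And C3-C4, at the terminal carbon C4? C3-C4 at the transition state of the trifluoromethyl member, 2.79 Å, is longer than that bond at the transition state of the acetoxymethyl member, 2.74 Å.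

Which of the two new bonds has come further inside each member? At the transition state of the acetoxymethyl member, C8-C7 is further along than C3-C4, and at the transition state of the trifluoromethyl member, C8-C7 is further along than C3-C4. Where do these saddle points lie on the path? The transition state is early in both members. And how evenly have the two bonds changed? The two members are about the same in the mean share of their change in bond order that the two forming bonds have made and the synchronicity, all at the transition state.

Now the other end of the step, the products. The reaction energy in electronic energy between the separate, relaxed molecules of the two sides at ωB97M-V/def2-TZVP//B3LYP-D3(BJ)/def2-SVP in the gas phase for the trifluoromethyl member, -55.4 kcal/mol, is higher than that for the acetoxymethyl member, -56.7 kcal/mol.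

Put one other pair of barriers beside the first: the barrier in electronic energy above the separated molecules at B3LYP-D3(BJ)/def2-SVP in the gas phase for the trifluoromethyl member, 13.9 kcal/mol, is higher than that for the acetoxymethyl member, 8.4 kcal/mol.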